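Read the left side of `O=[N+]([O-])c1ccc([C:8]2=[C:3](Cl)[C@H:1]3CC[C@@H:7]2[C:2]3=[O:6])cc1>>[O+:6]#[C-:2].O=[N+]([O-])c1ccc([C:8]2=[CH:7]CC[CH:1]=[C:3]2Cl)cc1` atom by atom. C2 is a ketone carbon: it bears O6, is bonded to C1 and C7, and bridges a six-membered ring. C1 and C7 each carry one hydrogen and a methylene group of the two-carbon link between them. Next to C1 stands C3, which bears the chlorine. Next to C7 stands C8, which bears the para-nitrophenyl ring, and C3 and C8 share a double bond.

The right side says what must change. C1-C2 breaks and C7-C2 breaks, and C2 departs with O6 as carbon monoxide. C1-C3 rises to a double bond, C8-C7 rises to a double bond, C2-O6 rises to a triple bond, and C3-C8 drops to a single bond. The six-membered ring stays behind with chlorine on C3 and the aryl ring on C8.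

The step drawn here, read from left to right, is a cheletropic loss of carbon monoxide from a cyclic ketone to a diene.

How high is the barrier of this step? Is that one number or several? What happens to it when the kind of energy changes, and when the count starts somewhere else?

Barriers are counted from the reactant at its lowest located minimum; unless something else is named they are given in electronic energy, in the gas phase, at ωB97M-V/def2-TZVP//B3LYP-D3(BJ)/def2-SVP. On that footing the calculation finds a 38.2 kcal/mol barrier in electronic energy above the reactant at its lowest located minimum at ωB97M-V/def2-TZVP//B3LYP-D3(BJ)/def2-SVP in the gas phase.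

What does the zero-point term do to this figure? The saddle point then stands at a 35.4 kcal/mol barrier in electronic energy with zero-point energy above the reactant at its lowest located minimum at ωB97M-V/def2-TZVP//B3LYP-D3(BJ)/def2-SVP in the gas phase.

The next kind of energy is enthalpy, and the step has a 35.9 kcal/mol barrier in enthalpy above the reactant at its lowest located minimum at ωB97M-V/def2-TZVP//B3LYP-D3(BJ)/def2-SVP in the gas phase.

Free energy comes next, with a 34.7 kcal/mol barrier in free energy (harmonic, 1 atm) above the reactant at its lowest located minimum at ωB97M-V/def2-TZVP//B3LYP-D3(BJ)/def2-SVP in the gas phase.

How much hangs on the treatment of the low modes? The scheme after Grimme gives a 35.0 kcal/mol barrier in free energy (low modes after Grimme, 1 atm) above the reactant at its lowest located minimum at ωB97M-V/def2-TZVP//B3LYP-D3(BJ)/def2-SVP in the gas phase.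

A standard state is the reference concentration at which each dissolved species is counted in a free energy. Moved to that reference, the harmonic count gives a 34.7 kcal/mol barrier in free energy (harmonic, 1 M) above the reactant at its lowest located minimum at ωB97M-V/def2-TZVP//B3LYP-D3(BJ)/def2-SVP in the gas phase, and the count after Grimme gives a 35.0 kcal/mol barrier in free energy (low modes after Grimme, 1 M) above the reactant at its lowest located minimum at ωB97M-V/def2-TZVP//B3LYP-D3(BJ)/def2-SVP in the gas phase.

From where is the count made? The left side holds one molecule, so no complex of two partners enters. The minimum at the reactant end of the path is a starting point of its own, and from there the calculation has a 37.4 kcal/mol barrier in electronic energy above the minimum at the reactant end of the path at ωB97M-V/def2-TZVP//B3LYP-D3(BJ)/def2-SVP in the gas phase.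

Where does the step lead? The step has a 6.6 kcal/mol reaction energy in electronic energy between the minima at the two ends of the path at ωB97M-V/def2-TZVP//B3LYP-D3(BJ)/def2-SVP in the gas phase. It also has a 9.8 kcal/mol reaction energy in electronic energy between the minima at the two ends of the path at B3LYP-D3(BJ)/def2-SVP in the gas phase.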